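Note to self: start with what sits on the reacting atoms. On the alkyne `FC[C:4]#[CH:1]`, a fluoromethyl group sits on C4, and the other alkyne carbon, C1, bears one hydrogen. In the partner `[CH:2]#[N+:6][CH2-:9]`, C2 bears one hydrogen and is triple-bonded to N6, which carries the formal plus charge; N6 is joined to C9, a methylene end with the formal minus charge. The whole step as drawn: `[CH:2]#[N+:6][CH2-:9].FC[C:4]#[CH:1]>>FC[C:4]1=[CH:1][CH2:9][N:6]=[CH:2]1`. The step drawn here, read from left to right, is a 1,3-dipolar cycloaddition of a nitrile ylide to an alkyne. Two bonds form, C2-C4 and C9-C1, and the triple bond between C4 and C1 and the one between N6 and C2 each become double. New in the product is a five-membered ring of C4, C1, C9, N6 and C2, free of formal charges. Both barriers are electronic energies in the gas phase, counted from the separated molecules, on geometries from B3LYP-D3(BJ)/def2-SVP. The barrier of this step: 7.9 kcal/mol at B3LYP/def2-SVP; 3.2 kcal/mol at B3LYP-D3(BJ)/def2-SVP; the move, -4.7 kcal/mol. In its class, 143 steps computed alike, the same change comes to -6.3 kcal/mol in the median and to between -9.1 kcal/mol and -5.2 kcal/mol in eight of ten: this step lies over the upper end of that span. What to allow for on a next step of this class computed alike: 2.8 kcal/mol around the barrier at B3LYP/def2-SVP with the class's median added, as in eight of ten or more of these steps. Taken as it is, this step's barrier at B3LYP/def2-SVP misses the one at B3LYP-D3(BJ)/def2-SVP by 4.7 kcal/mol; once the median is added the distance is 1.6 kcal/mol (the sum: 1.6 kcal/mol): within the allowance; the allowance is the longer of the span's two sides from the median, so a step beyond the end nearer the median can still lie within the allowance. The 143 steps counted include this step.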